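The bonds to be made in `CC(=O)/[CH:9]=[N+:5](/C)[O-:6].C[C:8](C=O)=[CH2:4]>>CC(=O)[C@@H:9]1[N:5](C)[O:6][CH2:4][C@:8]1(C)C=O` are C9-C8 and O6-C4. No bond is drawn as broken outright; instead, C9-N5 drops to a single bond, and C8-C4 drops to a single bond. On the left, C9 carries the acetyl group and is doubly bonded to N5, which bears a methyl group and O6, with a formal positive charge on N5 and a formal negative charge on O6. In the other partner, C8 carries a methyl group and a formyl group, and C4 is a methylene end. The step drawn here, read from left to right, is a 1,3-dipolar cycloaddition of a nitrone to an alkene. On the right, C9, N5, O6, C4 and C8 make up a five-membered ring, with the acetyl group on C9 and both the methyl and the formyl group on C8.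

The saddle point and the minima on both sides were optimised at B3LYP-D3(BJ)/def2-SVP in gas phase. At the saddle point the reacting atoms form a ring of five atoms, and the shape is exo, with the formyl group as the reference group. Every other level discussed here is a single point on those geometries. How high is the barrier, and what is the reaction energy? How far do these numbers differ from level to level?

Unless the sentence names something else, read every energy as electronic energy at B3LYP-D3(BJ)/def2-SVP in the gas phase and every barrier as measured from the separated molecules. For the geometry's own level, the calculation arrives at a barrier that comes to 10.3 kcal/mol in electronic energy above the separated molecules at B3LYP-D3(BJ)/def2-SVP in the gas phase. The two sides of the step are separated by a reaction energy that comes to -18.5 kcal/mol in electronic energy between the separate, relaxed molecules of the two sides at B3LYP-D3(BJ)/def2-SVP in the gas phase.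

The next single point is B3LYP/6-31G(d). It yields a barrier that comes to 20.6 kcal/mol in electronic energy above the separated molecules at B3LYP/6-31G(d)//B3LYP-D3(BJ)/def2-SVP in the gas phase. For the two sides of the step, it gives a reaction energy that comes to -9.8 kcal/mol in electronic energy between the separate, relaxed molecules of the two sides at B3LYP/6-31G(d)//B3LYP-D3(BJ)/def2-SVP in the gas phase. Set against B3LYP-D3(BJ)/def2-SVP, B3LYP/6-31G(d)//B3LYP-D3(BJ)/def2-SVP raises the barrier, counted from the separated molecules, by 10.3 kcal/mol; both barriers are in electronic energy in the gas phase.

M06-2X/6-31G(d) shares its basis set with that single point and carries another functional. Here the saddle point stands at a barrier that comes to 10.6 kcal/mol in electronic energy above the separated molecules at M06-2X/6-31G(d)//B3LYP-D3(BJ)/def2-SVP in the gas phase. The two sides of the step are now separated by a reaction energy that comes to -29.7 kcal/mol in electronic energy between the separate, relaxed molecules of the two sides at M06-2X/6-31G(d)//B3LYP-D3(BJ)/def2-SVP in the gas phase. Set against B3LYP-D3(BJ)/def2-SVP, M06-2X/6-31G(d)//B3LYP-D3(BJ)/def2-SVP moves the barrier, counted from the separated molecules, by 0.3 kcal/mol: the two values count as about the same; both barriers are in electronic energy in the gas phase. Outside that comparison, ωB97M-V/def2-TZVP, which benchmarks usually find more accurate, gives this step a barrier of 15.1 kcal/mol and a reaction energy of -25.2 kcal/mol on the same geometries.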